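`C[C:3]1([CH3:2])NC[C:1]1=O`

Which bonds change in this step, and what margin do I keep on a further step like it?

The bonds change in a ring of four atoms at the saddle point, C1, C3, C2 and H2, and the reaction as drawn is `C[C:3]1([CH3:2])NC[C:1]1=O>>C[C:3](NC[CH:1]=O)=[CH2:2]`. A carbon-hydrogen bond forms, a carbon-carbon bond breaks, a carbon-hydrogen bond breaks and a carbon-carbon single bond becomes a double bond: this pattern the step shares with the other members of its class, steps that start from one molecule, all from two public data sets, all recomputed at one level. In the steps of one class the same bonds change and the same ones share an atom; the members have at most 10 non-hydrogen atoms.

Take the reactant, `C[C:3]1([CH3:2])NC[C:1]1=O`, and read it atom by atom. It is a ketone with a four-membered ring made of C3, a nitrogen that carries one hydrogen, a methylene carbon and the carbonyl carbon C1. C1 bears the carbonyl oxygen and is joined to C3 and to the ring methylene. C3 bears the nitrogen, C1 and two methyl groups. C2 is the carbon of one of these methyl groups, and H2 is one of its three hydrogens. The C3-C1 bond breaks, and the ring opens there. The C2-H2 bond breaks and the C1-H2 bond forms, which carries H2 from the methyl carbon C2 to the carbonyl carbon C1. The C2-C3 bond rises to a double bond. The product, `[CH2:2]=[C:3](C)NC[CH:1]=O`, is an open chain with an aldehyde group at C1, which now bears the former H2, and a methylene end at C2. C3 bears that double bond, the remaining methyl group and the nitrogen.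

The two barriers are taken from the minimum at the reactant end of the path; one level serves throughout, B3LYP-D3(BJ)/def2-SVP, for geometries and harmonic frequencies too; free energies are for an ideal gas at 1 atm, 298.15 K; in this class one molecule passes through the saddle point. Three terms lead from the electronic barrier to the free energy of activation: zero-point energy, thermal enthalpy, and minus the temperature times the entropy, each as a change. This step's barrier: 75.4 kcal/mol in electronic energy, 72.3 kcal/mol in free energy; the correction is -3.1 kcal/mol. 270 steps counted for the class: a median correction of -3.1 kcal/mol, four in five between -6.1 kcal/mol and -2.0 kcal/mol; this step's correction lies inside that range. With only the electronic barrier of a further step in hand: take off 3.1 kcal/mol, keep 3.0 kcal/mol as margin; at least four of five counted steps lay inside. Here: 72.3 kcal/mol with the median correction, 72.3 kcal/mol by the calculation: 0.0 kcal/mol apart, inside the margin.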